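The forecaster could see the structures and the bonds that change, and it could see no energy or length from the calculation. What it had in front of it was this: `O[C@H]1[C@@H](O)[C@@H](O[C@@H]1CO)[n:4]1nn[c:1]([cH:5]1)COc1ccc2c(cc(=O)oc2c1)-c1ccccc1.[CH3:2]>>c1c(OC[C:1]2N=N[N:4]([C@H]3[C@H](O)[C@H](O)[C@@H](CO)O3)[C@@H:5]2[CH3:2])ccc2c1oc(cc2-c1ccccc1)=O`. The drawing shows an addition of a small carbon radical to a carbon of a five-membered aromatic ring. The five-membered ring holds C1, C5, N4 and two further nitrogens. C5 lies between C1 and N4 and bears one hydrogen, C1 bears the side chain with the ether oxygen, and N4 bears the sugar ring. C5-C2 forms, and in the product C5 bears four substituents. Two things have to be known: how high the barrier is, and how long C5-C2 is at the transition state.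

What could be reasoned from the drawing alone? The forecaster judged methyl radical addition to a simple aromatic ring the closest analogy. It reasoned that the ring would lose its aromatic stabilisation as C5 turned tetrahedral. It expected the unpaired electron on C1 to be delocalised into the nitrogen-nitrogen double bond, and it thought this should lower the barrier a little. The forecaster argued that this ring should lose less stabilisation than a benzene ring, and it reasoned that an electron-poor ring should suit the methyl radical. Against this, the sugar on N4 and the substituted C1 should hinder the approach mildly, and the lone pair on N4 should make C5 slightly less electrophilic. Long-range attraction to the large substrate might lower the transition state slightly. The forecaster concluded that the barrier should lie a little below that for a benzene ring. It pictured an early transition state, with the forming C5-C2 bond long.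

Before any number is trusted, its origin has to be known. Gas-phase electronic energy is meant, counted from the isolated molecules. The neural network potential OrbMol v2 supplied both geometries and energies.

How high, then, is the climb? The calculation arrives at an 8.2 kcal/mol barrier. The blind forecast of 9.0 kcal/mol for the barrier ended up 0.8 kcal/mol too high. And what is the energy balance of the whole step? The computed answer is a reaction energy of -17.9 kcal/mol between the separate, relaxed molecules of both sides. The path began from one initial conformer.

What do the ring bonds at C5 do across the three structures? The optimised geometries give C1-C5 measuring 1.37 Å in the path's first minimum, C1-C5 at 1.40 Å at the saddle point and C1-C5 at 1.49 Å in the path's last minimum. The other ring bond at this carbon appears as C5-N4 at 1.34 Å in the path's first minimum, C5-N4 at 1.36 Å at the transition state and C5-N4 at 1.45 Å at the product end of the path.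

That leaves the new bond. For the finished bond the optimised structures give a C5-C2 length of 1.53 Å at the path's end. The length in question is C5-C2 at 2.17 Å in the transition structure. The forecast of 2.27 Å for C5-C2 ended up 0.10 Å too long. The potential approximates ωB97M-V/def2-TZVPD. To agree with DFT on steps of this kind, the energy of the separated reactants was raised by four tenths of a kcal/mol.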